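In `C[C:5](C)=[C:1](N)[NH:4][CH:7]=O>>[H]/[N:4]=[C:1](\N)[C:5](C)(C)[CH:7]=O`, the bond to be made is C5-C7 and the bond to be broken is N4-C7.

A class here gathers steps in which the same bonds change; in this step a carbon-carbon bond forms, a carbon-nitrogen bond breaks, a carbon-nitrogen single bond becomes a double bond and a carbon-carbon double bond becomes a single bond; its fellow members are steps that start from one molecule, from two public data sets, recomputed here. In the steps of one class the same bonds change and the same ones share an atom; the members have at most 10 non-hydrogen atoms.

What is the starting molecule? It is an open chain with one carbon-carbon double bond, C1-C5, and a formyl group on nitrogen.

What sits at the reacting atoms? C5 bears two methyl groups and is doubly bonded to C1. C1 bears an amino group and is also bonded to N4. N4 carries one hydrogen and links C1 to C7. C7 is the carbon of the formyl group, with its own hydrogen and a doubly bonded oxygen. Along the chain, N4 and C1 stand between C7 and C5.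

What changes at these atoms? The formyl group passes from N4 to C5. In the same step, N4-C1 rises to a double bond and C1-C5 drops to a single bond.

What is new in the product? C5 now has four carbon neighbours: its two methyl groups, C1 and the formyl carbon C7. N4 is now a doubly bonded nitrogen that carries its one hydrogen and has C1 as its sole heavy neighbour.

Which atoms make up the ring at the saddle point? The reacting atoms C1, N4, C7 and C5 form a ring of four atoms there.

One level throughout, B3LYP-D3(BJ)/def2-SVP, geometries and harmonic frequencies included; 298.15 K, an ideal gas at 1 atm; in this class one molecule passes through the saddle point; each barrier is taken from the minimum at the reactant end of the path. Three terms lead from the electronic barrier to the free energy of activation: zero-point energy, thermal enthalpy, and minus the temperature times the entropy, each as a change. The electronic barrier of this step, 42.3 kcal/mol, becomes 41.1 kcal/mol in free energy: the correction amounts to -1.2 kcal/mol. 194 of this class's steps give a median correction of -1.7 kcal/mol; their middle four fifths span -3.4 kcal/mol to -0.6 kcal/mol; the step told here lies inside that range. An estimate for a further step of the class: its electronic barrier with 1.7 kcal/mol taken off, give or take 1.7 kcal/mol; at least four counted steps in five bear that out. On this step the rule predicts 40.6 kcal/mol, the calculation finds 41.1 kcal/mol, 0.5 kcal/mol away, inside the margin.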